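Notes to self, so I can reread this cold. The forecaster saw the structures, the bonds that change, the level, the medium and what was asked. It saw no energy, no length and no bond order from the calculation. The step in front of it was this one: `N#C[C:5]1=[CH:6][C@H:11]2[CH:9]=[CH:10][C@:4]1(c1ccccc1)[CH2:2][CH2:3]2>>N#C[c:5]1[c:4](-c2ccccc2)[cH:10][cH:9][cH:11][cH:6]1.[CH2:3]=[CH2:2]`.

The step drawn here, read from left to right, is a retro-Diels-Alder loss of an alkene from a bicyclooctadiene to an arene.

First I read the labels off the reactant, slowly. C4 and C11 are the two bridgeheads. C4 carries the phenyl group and C11 carries one hydrogen. Three bridges join them. One runs through C5 and C6, which are double-bonded, and the cyano group sits on C5. The second runs through C10 and C9, also double-bonded. The third is the saturated pair C2 and C3, with C2 on C4 and C3 on C11. C4-C2 and C11-C3 break, and C3-C2 rises to a double bond as ethylene leaves. The carbons C4, C5, C6, C11, C9 and C10 stay behind as the benzene ring of the product, with the phenyl group on C4 and the cyano group on C5 now on neighbouring ring positions.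

Now the forecast, retold. The forecaster reasoned that the gain of the benzene ring would be the driving force of the step. That payoff should keep the barrier below that of a step without it. The forecaster expected the bridgehead phenyl group and the cyano group to trim the barrier of the unsubstituted skeleton a little further. For the lengths, the forecaster thought that pi character developing at C4 could spread into the phenyl group as C4-C2 stretched. It concluded that C4-C2 would be the longer of the two breaking bonds. With only hydrogen on C11, C11-C3 should stay somewhat shorter. The forecaster judged that both bonds would be well stretched at the transition state and still short of broken. It concluded that the geometry would be central.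

On to the calculation, starting with geometry. The optimised reactant has a C4-C2 distance of 1.58 Å at the reactant end of the path and a C11-C3 distance of 1.57 Å. The saddle point has a C4-C2 distance of 2.14 Å at the transition state. The forecast of 2.35 Å for C4-C2 is 0.21 Å longer than the calculated value. The other breaking bond comes next, with a C11-C3 distance of 2.04 Å. The forecast of 2.20 Å for C11-C3 is 0.16 Å longer than the calculated value.

Energies now, and one convention for all of them: unless the sentence names something else, read every energy as electronic energy at B3LYP-D3(BJ)/def2-TZVP on geometries from B3LYP-D3(BJ)/def2-SVP in the gas phase and every barrier as measured from the reactant at its lowest located minimum. On the shape of the profile, the path has a single stage. On the geometries optimised at B3LYP-D3(BJ)/def2-SVP, the saddle point's and those of the minima on both sides, the barrier in electronic energy above the reactant at its lowest located minimum in the gas phase comes to 27.7 kcal/mol at B3LYP-D3(BJ)/def2-SVP, 27.4 kcal/mol at B3LYP-D3(BJ)/6-31G(d), 31.4 kcal/mol at M06-2X/def2-TZVP, 34.6 kcal/mol at ωB97M-V/def2-TZVP and 25.2 kcal/mol at B3LYP-D3(BJ)/def2-TZVP. The blind forecast of 37.0 kcal/mol for the barrier in electronic energy above the reactant at its lowest located minimum at B3LYP-D3(BJ)/def2-TZVP//B3LYP-D3(BJ)/def2-SVP in the gas phase lies 11.8 kcal/mol over the calculated value.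

Next come the continuum runs, two of them noted here. The barrier, counted from the reactant at its lowest located minimum, moves by 0.2 kcal/mol on the way from the gas phase into the SMD (solvation model based on density) continuum model of acetonitrile, at B3LYP-D3(BJ)/def2-SVP, in electronic energy: the two values count as about the same. The barrier, counted from the reactant at its lowest located minimum, moves by 0.4 kcal/mol on the way from the gas phase into the SMD (solvation model based on density) continuum model of toluene, at B3LYP-D3(BJ)/def2-SVP, in electronic energy: the two values count as about the same. For the whole step the calculation has a -10.2 kcal/mol reaction energy at B3LYP-D3(BJ)/def2-TZVP//B3LYP-D3(BJ)/def2-SVP in the gas phase, in electronic energy, between the separate, relaxed molecules of the two sides.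

Last, the electronic side of the saddle point. The charges are IAO charges and the bond orders are of Wiberg's kind, in the IAO basis, at B3LYP-D3(BJ)/def2-SVP. The bond order of C4-C2 at the transition state, 0.46, and that of C11-C3, 0.50, are about the same. The two bonds drawn double in the reactant stand at a bond order of 1.69 for C10-C9 at the transition state and a bond order of 1.58 for C6-C5. The ring bonds at C4 stand at a bond order of 1.18 for C4-C10 and a bond order of 1.12 for C4-C5. Those at C11 stand at a bond order of 1.18 for C9-C11 and a bond order of 1.20 for C11-C6. The departing bridge has a bond order of 1.40 for C3-C2.

Its two carbons start as C3 with a charge of -0.23 e at the reactant end of the path and C2 with a charge of -0.23 e. The saddle point has C3 with a charge of -0.26 e at the transition state and C2 with a charge of -0.27 e.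

How far have the breaking bonds come? C4-C2 has made 51% of its change in bond order. C11-C3 has made 47% of its change in bond order. The two breaking bonds have made 49% of their change in bond order on average. The balance between them comes out as a synchronicity of 0.96 at the transition state. As for the look of the saddle point, the blind forecast that the transition state would be central holds: this is a central transition state. With the geometries unchanged, a better level, ωB97M-V/def2-TZVP, gives this step a reaction energy of +0.5 kcal/mol.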